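`CCOC(=O)/[CH:5]=[CH:3]/[O:1][CH2:4][C:7]#[CH:2]`

What does a new group on C5 do to a rearrangement in which C5 itself gains a bond? The ethoxycarbonyl member reacts as `CCOC(=O)/[CH:5]=[CH:3]/[O:1][CH2:4][C:7]#[CH:2]>>CCOC(=O)[C@H:5]([CH:2]=[C:7]=[CH2:4])[CH:3]=[O:1]`, and the 4-methoxyphenyl member reacts as `COc1ccc(/[CH:5]=[CH:3]/[O:1][CH2:4][C:7]#[CH:2])cc1>>COc1ccc([C@H:5]([CH:2]=[C:7]=[CH2:4])[CH:3]=[O:1])cc1`. The labels read the same way in both drawings: C5-C2 forms and O1-C4 breaks in the same step. In the drawn product, C3-O1 and C4-C7 have risen to double bonds, C5-C3 has dropped to a single bond, and the triple bond C7-C2 has dropped to a double bond. At the transition state the reacting atoms form a ring of six atoms, running through O1, C3, C5, C2, C7 and C4.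

The two molecules differ in one group. It stands directly on C5, one end of the new bond C5-C2. C3 lies between C5 and O1, the oxygen end of the breaking bond. Three questions are open. How high is the barrier in each member? Does the bond at C5 respond to the change of group, and does the bond at the opposite side of the ring respond too? Where does the charge on the reacting carbon atoms stand?

For the energies, the level is ωB97M-V/def2-TZVP//B3LYP-D3(BJ)/def2-SVP in the gas phase and the energies are given in electronic energy, unless something else is named; a barrier is counted from the reactant at its lowest located minimum. In the calculation, going from the ethoxycarbonyl member to the 4-methoxyphenyl member lowers the barrier in electronic energy above the reactant at its lowest located minimum at ωB97M-V/def2-TZVP//B3LYP-D3(BJ)/def2-SVP in the gas phase by 4.0 kcal/mol, from 34.7 kcal/mol to 30.7 kcal/mol.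

The saddle points come next. The bond that touches the group is C5-C2, and then comes O1-C4. For these structures, the charges are IAO charges and the bond orders are of Wiberg's kind, in the IAO basis, at B3LYP-D3(BJ)/def2-SVP. As for the place on the path, the transition state is early in both members. For the new bond, the breaking bond and the two atoms of the breaking bond, the two members are about the same in the share of its change in bond order that C5-C2 has made, the share of its change in bond order that O1-C4 has made, the charge on O1 and the charge on C4, all at the transition state.

The remaining atoms are the two ends of the new bond. At C5, the atom that bears the group, the charge on C5 at the transition state of the ethoxycarbonyl member, -0.23 e, is more negative than that at the transition state of the 4-methoxyphenyl member, -0.16 e. The opposite end of that bond carries a charge of -0.15 e on C2 at the transition state of the ethoxycarbonyl member, set beside a charge of -0.17 e on C2 at the transition state of the 4-methoxyphenyl member.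

Where does each step end? Both drawn products keep the varied group on C5, now joined to C2 and C3. For the end of the path, the reaction energy in electronic energy between the separate, relaxed molecules of the two sides at ωB97M-V/def2-TZVP//B3LYP-D3(BJ)/def2-SVP in the gas phase for the 4-methoxyphenyl member, -20.7 kcal/mol, is lower than that for the ethoxycarbonyl member, -15.7 kcal/mol.

One question stays: how does the gap between the two barriers look at the level of the geometries? The barrier in electronic energy above the reactant at its lowest located minimum at B3LYP-D3(BJ)/def2-SVP in the gas phase for the 4-methoxyphenyl member, 26.2 kcal/mol, is lower than that for the ethoxycarbonyl member, 30.2 kcal/mol.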